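`O=[N+]([O-])c1cccc([C:1]2=[CH:8][CH:2]=[CH:6]C[CH2:7]2)c1`

H7-C6 and H7-C7 are the bonds that have to be made and broken in `O=[N+]([O-])c1cccc([C:1]2=[CH:8][CH:2]=[CH:6]C[CH2:7]2)c1>>O=[N+]([O-])c1cccc([C:1]2=[CH:7]C[CH2:6][CH:2]=[CH:8]2)c1`. The step drawn here, read from left to right, is a [1,5]-sigmatropic hydrogen shift. The reactant is a cyclohexadiene with an aryl substituent, a phenyl ring that has a nitro group meta to the point of attachment. Its six-membered ring consists of C1, C8, C2, C6, C7 and one unlabelled methylene carbon. C1 bears the aryl group and is double-bonded to C8; C8 is singly bonded to C2, and C2 is double-bonded to C6, so a conjugated diene runs through C1, C8, C2 and C6. C8, C2 and C6 each bear one hydrogen. C7 is a methylene carbon, joined to C1 on one side and to the unlabelled methylene carbon on the other, and H7 is one of its two hydrogens. C6 is also joined to the unlabelled methylene carbon. The chain C7, C1, C8, C2, C6 connects the carbon that gives up H7 with the carbon that receives it. H7-C7 breaks and H7-C6 forms. C7-C1 rises to a double bond, and so does C8-C2; C1-C8 drops to a single bond, and so does C2-C6. The aryl group stays on C1 as drawn. In the product, the new diene runs through C7, C1, C8 and C2, which places the aryl-bearing C1 at an inner diene carbon; C6 is now a methylene carbon bearing the former H7, and C7 bears one hydrogen. B3LYP-D3(BJ)/def2-SVP, gas phase, for energies, geometries and harmonic frequencies alike; in this class one molecule passes through the saddle point, and both barriers count from the reactant at its lowest located minimum. The energy that vibrations keep at absolute zero, the zero-point energy, differs between starting point and saddle point: that difference is added. A correction of -3.6 kcal/mol leads from 44.3 kcal/mol in electronic energy to 40.7 kcal/mol with zero-point energy. Four in five of 610 counted reactions of the class show a correction from -3.5 kcal/mol to -2.4 kcal/mol, median -3.0 kcal/mol. What to try on a further reaction of the class: take off 3.0 kcal/mol, allow a margin of 0.6 kcal/mol; at least four cases in five stayed inside that. What the median correction gives here, 41.3 kcal/mol, misses the computed 40.7 kcal/mol by 0.6 kcal/mol: inside the margin.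

How often such an estimate holds was counted on some computed cases of the class; for further cases it may hold less often.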